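`C[N+:4](=[CH2:5])[N-:1]C(=O)C(F)(F)F.CC/[CH:9]=[CH:6]/C`

Look first at what hangs on the reacting atoms. N1 carries the negative charge and a trifluoroacetyl group. Its neighbour N4 carries the positive charge and a methyl group, and it is double-bonded to the bare methylene carbon C5. On the alkene, C9 bears an ethyl group and C6 a methyl group, and the two groups are trans. The reaction as drawn is `C[N+:4](=[CH2:5])[N-:1]C(=O)C(F)(F)F.CC/[CH:9]=[CH:6]/C>>CC[C@H:9]1[CH2:5][N:4](C)[N:1](C(=O)C(F)(F)F)[C@@H:6]1C`.

As drawn, from left to right, this step is a 1,3-dipolar cycloaddition of an azomethine imine to an alkene.

Two bonds form, C5-C9 and N1-C6. C5-N4 drops to a single bond, and C9-C6 drops to a single bond. The product has a five-membered ring holding both nitrogens.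

How hard should this be? The forecaster reasoned that the trifluoroacetyl group should leave the dipole electron-poor. It reasoned that such a dipole should react reasonably well with an alkyl alkene. The forecaster argued that a substituent on each alkene carbon should raise the barrier above that of a terminal alkene. It expected the lost delocalization of the dipole to add to the cost. For the overall energy, the forecaster reasoned that trading a carbon-carbon pi bond and the delocalized dipole for two new sigma bonds should release energy. It thought that lost stabilization from the acyl group and the neighbouring methyl and ethyl groups of the product should trim that release.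

The calculated path runs through the exo transition state, with methyl as the reference group. For the energies, unless something else is named, barriers are counted from the separated molecules and given in electronic energy, in the gas phase, at ωB97M-V/def2-TZVP//B3LYP-D3(BJ)/def2-SVP. The calculation arrives at a barrier that comes to 11.0 kcal/mol in electronic energy above the separated molecules at ωB97M-V/def2-TZVP//B3LYP-D3(BJ)/def2-SVP in the gas phase. The blind forecast of 20.0 kcal/mol for the barrier in electronic energy above the separated molecules at ωB97M-V/def2-TZVP//B3LYP-D3(BJ)/def2-SVP in the gas phase came out 9.0 kcal/mol too high.

Now the corrections a chemist would want to see, one at a time. Zero-point energy brings a barrier that comes to 12.5 kcal/mol in electronic energy with zero-point energy above the separated molecules at ωB97M-V/def2-TZVP//B3LYP-D3(BJ)/def2-SVP in the gas phase.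

The enthalpy of activation is the heat content of the saddle point minus that of the separated molecules, with zero-point and thermal motion counted in. On that footing the step shows a barrier that comes to 11.9 kcal/mol in enthalpy above the separated molecules at ωB97M-V/def2-TZVP//B3LYP-D3(BJ)/def2-SVP in the gas phase.

Turning to free energy, the harmonic treatment yields a barrier that comes to 26.4 kcal/mol in free energy (harmonic, 1 atm) above the separated molecules at ωB97M-V/def2-TZVP//B3LYP-D3(BJ)/def2-SVP in the gas phase. Handling the low modes separately brings a barrier that comes to 26.8 kcal/mol in free energy (low modes after Grimme, 1 atm) above the separated molecules at ωB97M-V/def2-TZVP//B3LYP-D3(BJ)/def2-SVP in the gas phase. A change of standard state on the harmonic treatment leaves a barrier that comes to 24.5 kcal/mol in free energy (harmonic, 1 M) above the separated molecules at ωB97M-V/def2-TZVP//B3LYP-D3(BJ)/def2-SVP in the gas phase. The same change with the low modes handled separately leaves a barrier that comes to 24.9 kcal/mol in free energy (low modes after Grimme, 1 M) above the separated molecules at ωB97M-V/def2-TZVP//B3LYP-D3(BJ)/def2-SVP in the gas phase.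

Last comes where the step leads. The path ends with a reaction energy of -39.3 kcal/mol in electronic energy between the minima at the two ends of the path at ωB97M-V/def2-TZVP//B3LYP-D3(BJ)/def2-SVP in the gas phase. The same path has a reaction energy of -35.9 kcal/mol in electronic energy between the minima at the two ends of the path at B3LYP-D3(BJ)/def2-SVP in the gas phase. The step shows a reaction energy of -48.3 kcal/mol in electronic energy between the separate, relaxed molecules of the two sides at ωB97M-V/def2-TZVP//B3LYP-D3(BJ)/def2-SVP in the gas phase. The blind forecast of -31.0 kcal/mol for the reaction energy in electronic energy between the separate, relaxed molecules of the two sides at ωB97M-V/def2-TZVP//B3LYP-D3(BJ)/def2-SVP in the gas phase came out 17.3 kcal/mol too high.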